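Here is the line on the board: `FC(F)(F)c1ccc([N:6]=[N+:9]=[N-:5])cc1.C/[CH:4]=[CH:2]\CC#N>>C[C@H:4]1[N:6](c2ccc(C(F)(F)F)cc2)[N:9]=[N:5][C@H:2]1CC#N`.

The forecaster thought that a dipole would be meeting a plain internal alkene here. Before we follow that thought further, let us name what we are looking at.

As drawn, from left to right, this step is a 1,3-dipolar cycloaddition of an azide to an alkene.

Partner A is `[N-:5]=[N+:9]=[N:6]c1ccc(C(F)(F)F)cc1`, which bears N5, N6 and N9, and partner B is `C/[CH:4]=[CH:2]\CC#N`, which bears C2 and C4.

We read the drawing atom by atom. N5 is the terminal nitrogen of the azide group, N6 carries the aryl ring with its trifluoromethyl group, and N9 sits between them. C4 bears a methyl group and C2 bears a cyanomethyl group. Two bonds form, N6-C4 and N5-C2, and a ring of five atoms closes. C4-C2 drops to a single bond, and N6-N9 drops to a single bond as well.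

Now back to the forecaster, who had nothing but this drawing. The forecaster reasoned that one methylene would insulate the cyano group from the double bond. It judged that neither partner would be strongly polarised. The barrier should then depend on the orbital interaction of a dipole with a plain alkene. The forecaster argued, probably mistakenly, that C4 would be the more nucleophilic end of the alkene, a role that more likely falls to C2. It mistook N6 for the more electrophilic end of the dipole, which in an azide is the terminal nitrogen, here N5. C2 and N5 would then make up the other pairing. The forecaster expected N6-C4 to be the more advanced of the two forming bonds and N5-C2 to stay a little longer. It reasoned that both forming bonds would still be long at the transition state. The forecaster concluded that the transition state would be central.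

With those expectations on the board, we turn to the calculation, and we begin with the overall shape of the path. The path runs in one stage.

Energies come next, so we agree on how to read them: unless the sentence names something else, read every energy as electronic energy with zero-point energy at B3LYP-D3(BJ)/def2-TZVP on geometries from B3LYP-D3(BJ)/def2-SVP in the gas phase and every barrier as measured from the complex of the two partners.

How high is the climb? We go through the functionals one by one. Level after level on the same structures (the saddle point and the minima on both sides, from B3LYP-D3(BJ)/def2-SVP), the barrier in electronic energy with zero-point energy above the complex of the two partners in the gas phase reads 20.7 kcal/mol at B3LYP-D3(BJ)/def2-SVP, 27.4 kcal/mol at M06-2X/def2-TZVP, 25.4 kcal/mol at ωB97M-V/def2-TZVP, 28.1 kcal/mol at ωB97X-D/def2-TZVP and 23.4 kcal/mol at B3LYP-D3(BJ)/def2-TZVP. The blind forecast of 22.0 kcal/mol for the barrier in electronic energy with zero-point energy above the complex of the two partners at B3LYP-D3(BJ)/def2-TZVP//B3LYP-D3(BJ)/def2-SVP in the gas phase came out 1.4 kcal/mol too low, which counts as a hit.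

Where does the path end? The two minima are separated by a -10.1 kcal/mol reaction energy at B3LYP-D3(BJ)/def2-TZVP//B3LYP-D3(BJ)/def2-SVP in the gas phase, in electronic energy with zero-point energy, between the minima at the two ends of the path.

What does it cost to bend each molecule into its shape at the saddle point? The electronic distortion energy of partner A at B3LYP-D3(BJ)/def2-SVP in the gas phase, 23.5 kcal/mol, is larger than that of partner B, 9.0 kcal/mol. Against that cost we set an electronic interaction energy of -21.5 kcal/mol between the two distorted partners at the transition state at B3LYP-D3(BJ)/def2-SVP in the gas phase.

Which frontier pairing has the narrower gap? The gap from the HOMO of partner A to the LUMO of partner B at B3LYP-D3(BJ)/def2-SVP, 6.6 eV, is larger than the gap from the HOMO of partner B to the LUMO of partner A at B3LYP-D3(BJ)/def2-SVP, 5.7 eV.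

Charges and bond orders come into play from here, so we define them: the charges are IAO charges and the bond orders are of Wiberg's kind, in the IAO basis, at B3LYP-D3(BJ)/def2-SVP. How much charge crosses between the molecules on the way up? Partner A has taken up 0.07 e of charge at the transition state, and partner B has given up 0.07 e of charge at the transition state.

Let us draw the saddle point itself, one forming bond at a time. The optimised structure has N6-C4 at 2.18 Å at the transition state. The forecast of 2.15 Å for N6-C4 came out 0.03 Å too short, which counts as a hit.

The other forming bond appears as N5-C2 at 2.09 Å. The forecast of 2.30 Å for N5-C2 came out 0.21 Å too long.

For scale, we write beside them N6-C4 at 1.48 Å at the product end of the path and N5-C2 at 1.48 Å.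

Lengths are one ruler, and bond orders are a second one. The forming bonds carry N6-C4 with a bond order of 0.31 at the transition state and N5-C2 with a bond order of 0.39. In the bonds the two molecules brought along we find C4-C2 with a bond order of 1.50, N6-N9 with a bond order of 1.38 and N5-N9 with a bond order of 2.09.

How far have the new bonds come? N6-C4 stands at 33% of its change in bond order, and N5-C2 stands at 40% of its change in bond order. The forecast that N6-C4 would be the more advanced bond does not hold: N5-C2 is both shorter and further along. On average the two forming bonds stand at 36% of their change in bond order. The blind forecast that the transition state would be central does not hold: this is an early transition state. For steps of this kind the more reliable ωB97M-V/def2-TZVP puts the reaction energy about 11 kcal/mol lower than B3LYP-D3(BJ)/def2-TZVP does, which would make it about -21 kcal/mol with zero-point energy for this step.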